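The question is which bonds change in `CC[C:5](=[O:3])/[C:2](F)=[C:6](/C)[O:4][C:8](C)=O>>CC/[C:5]([O:3][C:8](C)=O)=[C:2](\F)[C:6](C)=[O:4]`, and what barrier belongs to this step. O3-C8 has to be made and O4-C8 has to be broken. As drawn, from left to right, this step is a 1,5-shift of an acyl group between the two oxygens of an enol ester of a 1,3-dicarbonyl compound. The reactant holds the open chain O3, C5, C2, C6, O4, five atoms long, with an oxygen at each end. C5 carries an ethyl group and is a ketone carbon, doubly bonded to O3. C2, the next atom along, bears a fluorine atom and is doubly bonded to C6. C6 bears a methyl group and O4, and O4 is singly bonded to C8. C8 is the carbon of an acetyl group: it bears a methyl group and a doubly bonded oxygen, and neither of these two bonds is among those that change. O3 therefore starts as the ketone oxygen, and O4 as the ester oxygen. Four other bonds change along the chain. C5-C2 rises to a double bond and C2-C6 drops to a single bond, so the carbon-carbon double bond of the product lies between C5 and C2. O3-C5 drops to a single bond and C6-O4 rises to a double bond, so the ketone oxygen of the product is O4. In the product, C5 bears the ethyl group and the acetylated O3, C2 keeps its fluorine, and C6 is a ketone carbon with its methyl group. Geometries from B3LYP-D3(BJ)/def2-SVP; on them electronic energies in the gas phase, barriers from the reactant at its lowest located minimum. -2.4 kcal/mol: by so much this step's barrier moves from M06-2X/def2-TZVP, 20.4 kcal/mol, to ωB97M-V/def2-TZVP, 18.0 kcal/mol. Its class, 160 steps computed alike, has a median of -2.1 kcal/mol for that change, with eight of ten from -2.6 kcal/mol to -1.7 kcal/mol: this step lies inside that span. A next step of this class computed alike: its barrier at M06-2X/def2-TZVP plus the class's median, give or take 0.5 kcal/mol, is what to expect at ωB97M-V/def2-TZVP: it held in eight of ten or more of these steps. For this step too the sum came within the allowance: 18.3 kcal/mol, 0.3 kcal/mol from its barrier at ωB97M-V/def2-TZVP.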